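`Cl[C:2]([CH:3]=[C:1]=[O:8])=[O:7].FC(F)(F)[C:5](C(F)(F)F)=[O:10]>>FC(F)(F)[C:5]1(C(F)(F)F)[O:7][C:2](Cl)=[CH:3][C:1](=[O:8])[O:10]1`

`C[C:2](=[O:7])[CH:3]=[C:1]=[O:8].FC(F)(F)[C:5](C(F)(F)F)=[O:10]>>C[C:2]1=[CH:3][C:1](=[O:8])[O:10][C:5](C(F)(F)F)(C(F)(F)F)[O:7]1`

One class holds both reactions shown: taken from left to right as drawn, either one is a [4+2] cycloaddition of an alpha-oxoketene with a carbonyl compound to a 1,3-dioxin-4-one.

Same in both, the chloro member and the methyl member: the ketone partner on the left-hand side, with C5 double-bonded to O10 and carrying two trifluoromethyl groups. Also the same is the atom chain of the alpha-oxoketene, O7, C2, C3, C1, O8. In that chain, C2 and O7 make a carbonyl, and C3, C1 and O8 make the ketene end. Each right-hand side is a single molecule: a six-membered ring running C5, O7, C2, C3, C1, O10, with O8 as a carbonyl oxygen on C1 and both trifluoromethyl groups on C5.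

Bond changes, good for both members: two new bonds, O7-C5 and C1-O10. No atom pair loses its connection outright. O7-C2 drops to a single bond, C3-C1 drops to a single bond, and C5-O10 drops to a single bond. C2-C3 rises to a double bond.

The one changed group sits on C2: chlorine in the chloro member, a methyl group in the methyl member. So it stands directly on an atom whose bonds change, on both sides. On the left-hand side C2 is the carbonyl carbon; on the right-hand side it is a ring carbon bonded to O7 and C3. Its neighbours O7 and C3 also change bonds. C5 and C1, the carbons of the new bonds, are further off, each one atom away from C2.

The four numbers rest on the structures optimised in the gas phase; lower means further towards the negative; at 1.0 kcal/mol or less apart, two reaction energies are too close to call; a reaction energy is, for both members, the difference between the separate, relaxed molecules of the two sides, left-hand side subtracted from right-hand side; neither the kind of energy nor the level changes: each number is an electronic reaction energy at B3LYP-D3(BJ)/def2-SVP.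

Taken in the gas phase, the reaction energy is -21.5 kcal/mol in the chloro member's case and -36.1 kcal/mol in the methyl member's: the methyl member is lower in reaction energy by 14.6 kcal/mol.

For the reaction energy in a conductor-like polarizable continuum model of acetonitrile the calculation returns -19.2 kcal/mol for the chloro member and -34.4 kcal/mol for the methyl member; the methyl member's reaction energy is the lower of the two, by 15.2 kcal/mol.

The difference, the methyl member's reaction energy less the chloro member's, is itself a reaction energy: that of a formal exchange, the methyl member's reaction run forwards and the chloro member's run backwards.

On going from the gas phase to the conductor-like model of acetonitrile the reaction energy of the chloro member shifts by +2.3 kcal/mol, the one of the methyl member by +1.7 kcal/mol: the difference goes from -14.6 kcal/mol to -15.2 kcal/mol, a change of 0.6 kcal/mol.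

Within the class (824 counted pairs from 468 reactions), the median sizes are 1.7 kcal/mol for the shift of a reaction energy and 0.5 kcal/mol for the change of a difference; in eight pairs out of ten the change stays at 1.1 kcal/mol or less; ranking is possible in the gas phase for 551 pairs: in the conductor-like model of acetonitrile the ranking comes out the same in 502, opposite in 1, too close to call in 48; this pair is part of that count.

For a pair of the class that was not counted, the difference in the gas phase is kept as the estimate in the conductor-like model of acetonitrile, with 1.1 kcal/mol either way covering eight cases out of ten; of the 551 ranked pairs the ranking survives in 502; one reaction energy alone shifts by 1.7 kcal/mol in the median, at least double the 0.5 kcal/mol of a difference; the 1.1 kcal/mol reflects how the differences scatter, not how accurate the continuum model is.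

For this pair the rule is off by 0.6 kcal/mol, a miss within the 1.1 kcal/mol that covers eight pairs in ten; and the methyl member keeps the lower reaction energy from the gas phase to the conductor-like model of acetonitrile.

How often such an estimate holds was counted on some computed cases of the class; for further cases it may hold less often.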